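What the forecaster had in hand were the two structures and the list of bonds that change; what it lacked was any number from the calculation, so this discussion can separate what was reasoned from what was computed. The step as drawn is `C[B:4](C)[CH2:7]/[CH:3]=[CH:1]\c1ccc(Br)cc1>>C[B:4](C)[C@@H:1](c1ccc(Br)cc1)[CH:3]=[CH2:7]`. As drawn, from left to right, this step is a 1,3-borotropic shift of an allylboron compound.

The drawing can be read without any computation. On the left, boron B4 carries two methyl groups and is joined to the methylene carbon C7. C7 is joined to C3, and a double bond links C3 to C1, which bears the bromophenyl ring. On the right, B4 sits on C1, which keeps its ring, and C3 and C7 make up a terminal vinyl group. In the drawing, B4-C1 forms, B4-C7 breaks, C3-C1 drops to a single bond and C7-C3 rises to a double bond.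

The forecaster reasoned that the empty p orbital on B4 should interact with the alkene, so that the new bond to boron would close while the old one stretched. It judged that the vacant orbital should offer a low-energy route. The forecaster argued that the aryl ring should stabilise the reactant through conjugation with the double bond between C3 and C1. That conjugation would be lost in the product, where the alkene would be a terminal vinyl group. The forecaster assumed that a benzylic bond from carbon to boron would repay this loss only in part. It concluded that the product should lie somewhat uphill and that the saddle point should therefore lie late. Compared with a shift lacking the aryl ring, the barrier should be raised modestly by the conjugation of the reactant and by resistance at the benzylic centre. Both bonds to boron were expected to be stretched considerably beyond a normal single bond at the saddle point.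

The calculation can now speak to each of these items, beginning with the energies. Barriers are counted from the reactant at its lowest located minimum; unless something else is named they are given in electronic energy, in the gas phase, at ωB97M-V/def2-TZVP//B3LYP-D3(BJ)/def2-SVP. For the overall change, the computed figure is a reaction energy of 3.1 kcal/mol in electronic energy between the separate, relaxed molecules of the two sides at ωB97M-V/def2-TZVP//B3LYP-D3(BJ)/def2-SVP in the gas phase. How high is the climb from this reactant? The calculation gives a barrier of 13.9 kcal/mol in electronic energy above the reactant at its lowest located minimum at ωB97M-V/def2-TZVP//B3LYP-D3(BJ)/def2-SVP in the gas phase. The blind forecast of 16.0 kcal/mol for the barrier in electronic energy above the reactant at its lowest located minimum at ωB97M-V/def2-TZVP//B3LYP-D3(BJ)/def2-SVP in the gas phase was 2.1 kcal/mol too high.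

Next comes the geometry of the saddle point, and the departing bond is the natural place to look. The optimised structures show a B4-C7 distance of 1.59 Å at the reactant end of the path and a B4-C7 distance of 1.88 Å at the transition state. The forecast of 2.22 Å for B4-C7 was 0.34 Å too long. The new bond to boron comes with a B4-C1 distance of 1.60 Å at the product end of the path and a B4-C1 distance of 1.84 Å at the transition state. The forecast of 2.12 Å for B4-C1 was 0.28 Å too long. Set side by side, B4-C1 at the transition state, 1.84 Å, is shorter than B4-C7, 1.88 Å.

Lengths alone leave open how the electrons are shared at this point. By bond order is meant the Wiberg bond order in the IAO basis, by charge the IAO charge, at B3LYP-D3(BJ)/def2-SVP. The two bonds to boron stand at a B4-C1 bond order of 0.57 at the transition state and a B4-C7 bond order of 0.54. Within the allyl frame, the saddle point has a C7-C3 bond order of 1.32 and a C3-C1 bond order of 1.21.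

What do the atoms carry along the way? Boron has 0.35 e on B4 at the reactant end of the path and 0.20 e on B4 at the transition state. The departure carbon has -0.38 e on C7 at the reactant end of the path and -0.30 e on C7 at the transition state, and the arrival carbon has -0.16 e on C1 at the reactant end of the path and -0.18 e on C1 at the transition state.

Then there is the shape of the whole path. The path runs in two stages through a single transition state, with no minimum between them.

How far along that path does the saddle point stand? B4-C1 has made 60% of its change in bond order at the transition state, and B4-C7 has made 47% of its change in bond order. On average the two forming and breaking bonds stand at 53% of their change in bond order, with a synchronicity of 0.88 at the transition state. The blind forecast that the transition state would be late does not hold: the transition state is central.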